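The question is which bonds this step changes and what barrier it carries: `C[C:7](C)=[N:2][N:1](C)[CH2:5]C>>C[C:7](C)=[N+:2]([N-:1]C)[CH2:5]C`. The reactant `C[CH2:5][N:1](C)[N:2]=[C:7](C)C` is a hydrazone of acetone, and its reacting atoms are the two linked nitrogen atoms, N1 and N2, and the methylene carbon C5. No atom of the reactant carries a formal charge, and neither nitrogen carries a hydrogen. N1 bears a methyl group and an ethyl group, attached through C5, which carries two hydrogens and a methyl group of its own. N2 is double bonded to C7, and C7 bears two methyl groups. The class of this step gathers steps that start from one molecule, drawn from two public data sets and recomputed at one level, in each of which, as here, a carbon-nitrogen bond forms and a carbon-nitrogen bond breaks. For the class it counts which bonds change and which of them share an atom, nothing else in the molecule; no member has more than 9 non-hydrogen atoms. Here the two bonds that change as drawn share C5: C5-N1 breaks and C5-N2 forms, in the same step. In the product `C[CH2:5][N+:2]([N-:1]C)=[C:7](C)C` the new bond joins C5 to N2, which now has three neighbours, C5, C7 and N1, and bears a formal positive charge. N1 now has the methyl group and N2 as its neighbours and bears a formal negative charge. One level throughout, B3LYP-D3(BJ)/def2-SVP, gas phase, geometries and harmonic frequencies included; in this class one molecule passes through the saddle point; each barrier is taken from the minimum at the reactant end of the path. The zero-point energy is the vibrational energy left at absolute zero; the saddle point's share less the starting point's is added to the electronic barrier. This step's barrier goes from 84.5 kcal/mol in electronic energy to 81.3 kcal/mol with zero-point energy: by -3.2 kcal/mol. The class is counted over 49 steps: their median correction is -2.2 kcal/mol, and four in five of them fall between -3.1 kcal/mol and -1.4 kcal/mol; the step told here lies under that range. The rule to carry over: electronic barrier less 2.2 kcal/mol gives the barrier with zero-point energy, within 0.9 kcal/mol for at least four in five counted steps. Applied here the rule yields 82.3 kcal/mol, the calculation 81.3 kcal/mol; that leaves 1.0 kcal/mol, which is outside the margin.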